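The question: how high is the barrier of the step `C[CH:7]=[N+:4]=[N-:8].CCOC(=O)[CH:5]=[C:9](C)C>>CCOC(=O)[C@H:5]1[N:8]=[N:4][C@H:7](C)[C:9]1(C)C`, and how does that number vary with the kind of energy, the level of theory and the medium?

As drawn, C7 carries a methyl group and a hydrogen and is bonded to N4, which is bonded to the terminal N8. In the alkene, C5 carries the ester group and a hydrogen, while C9 carries two methyl groups. The new bonds C7-C9 and N8-C5 form, C7-N4 drops to a single bond, and C9-C5 drops to a single bond. The product contains a ring of five atoms.

As drawn, from left to right, this step is a 1,3-dipolar cycloaddition of a diazo compound to an alkene.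

The forecaster reasoned that the methyl groups on C7 and C9 would be forced past each other as the ring closed. It also thought that the pair on C9 would somewhat deactivate the alkene. Both effects should raise the barrier. The forecaster argued that the methyl group on C7 would make that carbon more nucleophilic and would offset part of this. For the overall energy, the forecaster reasoned that turning two pi bonds into two sigma bonds would place the product well below the separated molecules. It expected the quaternary carbon and the eclipsing methyl groups to give some of that back.

For the numbers, energies are given in electronic energy at ωB97M-V/def2-TZVP//B3LYP-D3(BJ)/def2-SVP in the gas phase and a barrier is counted from the separated molecules, unless something else is named. The calculation arrives at a barrier that comes to 13.1 kcal/mol above the separated molecules, in electronic energy at ωB97M-V/def2-TZVP//B3LYP-D3(BJ)/def2-SVP in the gas phase. The blind forecast of 17.0 kcal/mol for the barrier in electronic energy above the separated molecules at ωB97M-V/def2-TZVP//B3LYP-D3(BJ)/def2-SVP in the gas phase turned out 3.9 kcal/mol too high.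

Moving one kind of energy on, the saddle point stands at a barrier that comes to 14.9 kcal/mol above the separated molecules, in electronic energy with zero-point energy at ωB97M-V/def2-TZVP//B3LYP-D3(BJ)/def2-SVP in the gas phase. Next comes a barrier that comes to 13.9 kcal/mol above the separated molecules, in enthalpy at ωB97M-V/def2-TZVP//B3LYP-D3(BJ)/def2-SVP in the gas phase. The climb then reaches a barrier that comes to 28.6 kcal/mol above the separated molecules, in free energy (harmonic, 1 atm) at ωB97M-V/def2-TZVP//B3LYP-D3(BJ)/def2-SVP in the gas phase. A different treatment of the low modes gives a barrier that comes to 28.9 kcal/mol above the separated molecules, in free energy (low modes after Grimme, 1 atm) at ωB97M-V/def2-TZVP//B3LYP-D3(BJ)/def2-SVP in the gas phase.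

The standard state of a free energy is the reference concentration or pressure assigned to each species, and for a dissolved species it is unit molarity. On that footing, the harmonic treatment gives a barrier that comes to 26.7 kcal/mol above the separated molecules, in free energy (harmonic, 1 M) at ωB97M-V/def2-TZVP//B3LYP-D3(BJ)/def2-SVP in the gas phase. The low-mode treatment gives a barrier that comes to 27.0 kcal/mol above the separated molecules, in free energy (low modes after Grimme, 1 M) at ωB97M-V/def2-TZVP//B3LYP-D3(BJ)/def2-SVP in the gas phase.

Now the same geometries at other levels: with the saddle point and the minima on both sides kept as optimised at B3LYP-D3(BJ)/def2-SVP, the barrier in electronic energy above the separated molecules in the gas phase comes to 10.0 kcal/mol at B3LYP-D3(BJ)/def2-SVP, 11.7 kcal/mol at M06-2X/6-311+G(d,p), 14.3 kcal/mol at M06-2X/def2-TZVP, 13.0 kcal/mol at ωB97X-D/6-311+G(d,p) and 13.1 kcal/mol at ωB97M-V/def2-TZVP. Set against the geometry's own level, in electronic energy in the gas phase, the change from B3LYP-D3(BJ)/def2-SVP to M06-2X/6-311+G(d,p)//B3LYP-D3(BJ)/def2-SVP raises the barrier, counted from the separated molecules, by 1.7 kcal/mol. Next, in electronic energy in the gas phase, the change from B3LYP-D3(BJ)/def2-SVP to M06-2X/def2-TZVP//B3LYP-D3(BJ)/def2-SVP raises the barrier, counted from the separated molecules, by 4.3 kcal/mol. Last of the three, in electronic energy in the gas phase, the change from B3LYP-D3(BJ)/def2-SVP to ωB97X-D/6-311+G(d,p)//B3LYP-D3(BJ)/def2-SVP raises the barrier, counted from the separated molecules, by 3.0 kcal/mol.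

The final variation is the medium. For acetonitrile, going from the gas phase to a conductor-like polarizable continuum model of acetonitrile at B3LYP-D3(BJ)/def2-SVP, in electronic energy, moves the barrier, counted from the separated molecules, by 0.0 kcal/mol: the two values count as about the same. With its second model, going from the gas phase to the SMD (solvation model based on density) continuum model of acetonitrile at B3LYP-D3(BJ)/def2-SVP, in electronic energy, moves the barrier, counted from the separated molecules, by 0.1 kcal/mol: the two values count as about the same. For the other solvent, going from the gas phase to a conductor-like polarizable continuum model of toluene at B3LYP-D3(BJ)/def2-SVP, in electronic energy, moves the barrier, counted from the separated molecules, by 0.1 kcal/mol: the two values count as about the same. Then, going from the gas phase to the SMD (solvation model based on density) continuum model of toluene at B3LYP-D3(BJ)/def2-SVP, in electronic energy, moves the barrier, counted from the separated molecules, by 0.5 kcal/mol: the two values count as about the same.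

That leaves where the step leads. The path ends with a reaction energy of -30.9 kcal/mol between the minima at the two ends of the path, in electronic energy at ωB97M-V/def2-TZVP//B3LYP-D3(BJ)/def2-SVP in the gas phase. The same minima show a reaction energy of -20.9 kcal/mol between the minima at the two ends of the path, in electronic energy at B3LYP-D3(BJ)/def2-SVP in the gas phase. The relaxed species show a reaction energy of -35.8 kcal/mol between the separate, relaxed molecules of the two sides, in electronic energy at ωB97M-V/def2-TZVP//B3LYP-D3(BJ)/def2-SVP in the gas phase. The blind forecast of -32.0 kcal/mol for the reaction energy in electronic energy between the separate, relaxed molecules of the two sides at ωB97M-V/def2-TZVP//B3LYP-D3(BJ)/def2-SVP in the gas phase turned out 3.8 kcal/mol too high.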